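A: The forecaster thought of a ring contraction on seeing `[H]/N=[C:7]1/C[CH:3]=[C:8](C)[O:1]1` beside `[H]/N=[C:7]1/C[CH:3]1[C:8](C)=[O:1]`. A five-membered ring with O1 in it becomes a three-membered carbon ring that carries an acetyl group on C3.

B: Read me the bonds off the drawings.

A: C7-O1 breaks and C7-C3 forms. C7 keeps its imine nitrogen throughout. C8-O1 rises to a double bond, and C8-C3 drops to a single bond. The four reacting atoms C7, O1, C8 and C3 make up a ring of four at the saddle point.

B: How did the forecaster get from there to the look of the transition state?

A: The forecaster reasoned that the product should lie well above the reactant. It thought that giving up a firm carbon-oxygen bond for a three-membered ring would be repaid only in part by the new carbonyl. From that climb the forecaster inferred that the transition state would be late. It expected a new carbon-carbon contact that is already rather short, and it expected an old carbon-oxygen bond stretched long.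

B: And the height?

A: The forecaster pictured C7 sliding across the enol ether through a partly charge-separated arrangement. It expected the substituents on C7 and C8 to steady the charges only a little. The forecaster concluded that the barrier should be that of a thermal rearrangement asking for vigorous heating.

B: Then the geometry. What does the saddle point look like?

A: The calculation starts with C7-O1 at 1.39 Å at the reactant end of the path. At the top it finds lengths of 2.13 Å for C7-C3 and 2.40 Å for C7-O1 at the transition state. The new bond ends with C7-C3 at 1.50 Å at the product end of the path.

B: Lengths alone say little about how far each bond has gone. Are there bond orders?

A: Yes; the bond orders are of Wiberg's kind, in the IAO basis and the charges are IAO charges, at B3LYP-D3(BJ)/def2-SVP. The calculation gives a bond order of 0.28 for C7-C3 at the transition state and a bond order of 0.13 for C7-O1. On the scale of each bond's own change, C7-C3 stands at 30% of its change in bond order, and C7-O1 stands at 89% of its change in bond order.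

B: What of the sequence, then?

A: Along the path C7-C3 lags behind C7-O1, and the path has a single stage. Averaged, the two forming and breaking bonds have made 59% of their change in bond order on average at the transition state.

B: Where does the charge go while C7 hangs between its two partners?

A: The calculation puts O1 with a charge of -0.33 e at the reactant end of the path and C3 with a charge of -0.23 e. At the saddle point it gives O1 with a charge of -0.56 e at the transition state and C3 with a charge of -0.35 e. The migrating carbon appears as C7 with a charge of 0.36 e.

B: And the two bonds of the enol ether part?

A: The calculation gives a bond order of 1.51 for C8-O1 and a bond order of 1.34 for C8-C3.

B: Now the energies. On what footing?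

A: A word on convention: what follows is electronic energy at M06-2X/def2-TZVP on geometries from B3LYP-D3(BJ)/def2-SVP in the gas phase wherever nothing else is named, with each barrier counted from the minimum at the reactant end of the path. The calculation gives a 58.2 kcal/mol barrier in electronic energy above the minimum at the reactant end of the path at M06-2X/def2-TZVP//B3LYP-D3(BJ)/def2-SVP in the gas phase. For the step as a whole it gives a reaction energy of 28.7 kcal/mol in electronic energy between the minima at the two ends of the path at M06-2X/def2-TZVP//B3LYP-D3(BJ)/def2-SVP in the gas phase.

B: Does the height depend on the functional?

A: The same saddle point gives a barrier in electronic energy above the minimum at the reactant end of the path in the gas phase of 55.4 kcal/mol at B3LYP-D3(BJ)/def2-SVP, 57.7 kcal/mol at ωB97M-V/def2-TZVP and 58.2 kcal/mol at M06-2X/def2-TZVP.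

B: Take the guesses one at a time. The forming bond?

A: The blind forecast of 2.02 Å for C7-C3 at the transition state came out 0.11 Å too short, which counts as a hit.

B: The breaking bond?

A: The forecast of 2.15 Å for C7-O1 came out 0.25 Å too short.

B: The place of the transition state along the path?

A: The blind forecast that the transition state would be late does not hold: this is a central transition state.

B: And the height?

A: The blind forecast of 46.0 kcal/mol for the barrier in electronic energy above the minimum at the reactant end of the path at M06-2X/def2-TZVP//B3LYP-D3(BJ)/def2-SVP in the gas phase came out 12.2 kcal/mol too low.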